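Let us begin with what we can read off the board. In `CC[C:8](=[O:2])/[C:6](Br)=[C:7](/C)[O:5][Si:3](C)(C)C` the carbon C8 carries an ethyl group and the carbonyl oxygen O2, C6 carries the bromine, and C7 carries a methyl group and O5, which holds the trimethylsilyl group through Si3. In `CC/[C:8]([O:2][Si:3](C)(C)C)=[C:6](\Br)[C:7](C)=[O:5]` that silyl group sits on O2. We start with an ethyl ketone and a methyl-bearing silyl enol ether, and we end with a methyl ketone and an ethyl-bearing silyl enol ether. So O2-Si3 forms and O5-Si3 breaks in the same step. C8-C6 rises to a double bond, C7-O5 rises to a double bond, O2-C8 drops to a single bond and C6-C7 drops to a single bond.

What would a forecaster say from these structures alone? The forecaster pictured Si3 bound to both oxygens at once, as a five-coordinate silicon. The forecaster reasoned that the two oxygens would have to point to the same side, so the reactant would pay a little for a rotation. The forecaster thought the bromine on C6 would make both oxygens slightly less basic and the transfer a touch harder, but it judged that effect small. It reasoned that silicon would expand its coordination readily, which should keep the transfer easy. The forecaster judged the two isomers to be close to mirror images of each other. The forecaster reasoned that an ethyl group should stabilise a carbonyl slightly more than a methyl group, and that it should stabilise an alkene carbon about equally. The product should then lie slightly above the reactant.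

Now for energies. The level is ωB97M-V/def2-TZVP//B3LYP-D3(BJ)/def2-SVP in the gas phase and the energies are given in electronic energy, unless something else is named; a barrier is counted from the reactant at its lowest located minimum. The climb to the saddle point comes out as a barrier in electronic energy above the reactant at its lowest located minimum at ωB97M-V/def2-TZVP//B3LYP-D3(BJ)/def2-SVP in the gas phase that comes to 9.6 kcal/mol. The blind forecast of 23.0 kcal/mol for the barrier in electronic energy above the reactant at its lowest located minimum at ωB97M-V/def2-TZVP//B3LYP-D3(BJ)/def2-SVP in the gas phase lies 13.4 kcal/mol over the calculated value. For the overall step the calculation finds a reaction energy of -0.1 kcal/mol in electronic energy between the separate, relaxed molecules of the two sides at ωB97M-V/def2-TZVP//B3LYP-D3(BJ)/def2-SVP in the gas phase. On that quantity, the blind forecast of 0.6 kcal/mol for the reaction energy in electronic energy between the separate, relaxed molecules of the two sides at ωB97M-V/def2-TZVP//B3LYP-D3(BJ)/def2-SVP in the gas phase lies 0.7 kcal/mol over the calculated value and counts as a hit.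

Next we ask where the count begins. The path has a minimum of its own at the reactant end, and from there we get a barrier in electronic energy above the minimum at the reactant end of the path at ωB97M-V/def2-TZVP//B3LYP-D3(BJ)/def2-SVP in the gas phase that comes to 9.6 kcal/mol.

Then we vary the method. Keeping the structures of the saddle point and of the minima on both sides as B3LYP-D3(BJ)/def2-SVP gave them, the barrier in electronic energy above the reactant at its lowest located minimum in the gas phase is 9.3 kcal/mol at B3LYP-D3(BJ)/def2-SVP, 9.7 kcal/mol at M06-2X/6-31G(d), 11.1 kcal/mol at M06-2X/def2-TZVP, 9.5 kcal/mol at ωB97X-D/def2-SVP and 9.6 kcal/mol at ωB97M-V/def2-TZVP. We take the shifts one at a time. Set against B3LYP-D3(BJ)/def2-SVP, M06-2X/6-31G(d)//B3LYP-D3(BJ)/def2-SVP moves the barrier, counted from the reactant at its lowest located minimum, by 0.4 kcal/mol, which counts as about the same, both in electronic energy in the gas phase. Next on the board, set against B3LYP-D3(BJ)/def2-SVP, M06-2X/def2-TZVP//B3LYP-D3(BJ)/def2-SVP raises the barrier, counted from the reactant at its lowest located minimum, by 1.8 kcal/mol, both in electronic energy in the gas phase. Last of the three, set against B3LYP-D3(BJ)/def2-SVP, ωB97X-D/def2-SVP//B3LYP-D3(BJ)/def2-SVP moves the barrier, counted from the reactant at its lowest located minimum, by 0.2 kcal/mol, which counts as about the same, both in electronic energy in the gas phase.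

Finally we bring in the solvent models. Going from the gas phase to a conductor-like polarizable continuum model of toluene at B3LYP-D3(BJ)/def2-SVP, in electronic energy, moves the barrier, counted from the reactant at its lowest located minimum, by 0.2 kcal/mol, which counts as about the same, and going from the gas phase to the SMD (solvation model based on density) continuum model of toluene at B3LYP-D3(BJ)/def2-SVP, in electronic energy, moves the barrier, counted from the reactant at its lowest located minimum, by 0.0 kcal/mol, which counts as about the same. Then comes the other solvent: going from the gas phase to a conductor-like polarizable continuum model of acetonitrile at B3LYP-D3(BJ)/def2-SVP, in electronic energy, moves the barrier, counted from the reactant at its lowest located minimum, by 0.3 kcal/mol, which counts as about the same, and going from the gas phase to the SMD (solvation model based on density) continuum model of acetonitrile at B3LYP-D3(BJ)/def2-SVP, in electronic energy, moves the barrier, counted from the reactant at its lowest located minimum, by 0.0 kcal/mol, which counts as about the same.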